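`Cl[C:8]#[N+:4][O-:3].CC(C)(Br)[CH:6]=[O:9]`

Let us begin with what both reactions share. The aldehyde `CC(C)(Br)C=O` is the partner each time, and the other molecule is a chain of C8, N4 and O3 with a formal plus on N4 and a formal minus on O3. We write the chloro reaction out in full on the board: `Cl[C:8]#[N+:4][O-:3].CC(C)(Br)[CH:6]=[O:9]>>CC(C)(Br)[C@H:6]1[O:3][N:4]=[C:8](Cl)[O:9]1`. The hydrogen member starts from `[CH:8]#[N+:4][O-:3]` where the chloro member starts from `[O-:3][N+:4]#[C:8]Cl`. Each closes a ring of five atoms: C6, O3, N4, C8 and O9. Two bonds form, C8-O9 and O3-C6, while N4-C8 drops from a triple to a double bond and O9-C6 drops to a single bond.

The one thing we change is the group on C8: a hydrogen atom in one reaction, a chlorine atom in the other. The group therefore sits directly on an atom that gains a bond. It sits on neither atom of the other new bond.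

What is open? What does this swap do to the barrier? Which of the new bonds responds to it? Does the charge on C8 move? And where does the step end?

Energies come in here. Energies are given in electronic energy at ωB97M-V/def2-TZVP//B3LYP-D3(BJ)/def2-SVP in the gas phase and a barrier is counted from the separated molecules, unless something else is named. Setting the two computed paths side by side, from the hydrogen member to the chloro member the barrier in electronic energy above the separated molecules at ωB97M-V/def2-TZVP//B3LYP-D3(BJ)/def2-SVP in the gas phase goes down by 5.9 kcal/mol, from 13.8 kcal/mol to 7.9 kcal/mol.

Now we look at the two transition states, one bond at a time. The bond orders are of Wiberg's kind, in the IAO basis and the charges are IAO charges, at B3LYP-D3(BJ)/def2-SVP. The group stands on C8, and the bond to ask about next is C8-O9. In the optimised structures, C8-O9 at the transition state of the chloro member, 1.97 Å, is longer than that bond at the transition state of the hydrogen member, 1.92 Å.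

The atom itself comes next, as the carrier of the group. On this atom, the charge on C8 at the transition state of the chloro member, 0.07 e, is more positive than that at the transition state of the hydrogen member, 0.01 e.

Then we move away from C8, to O3-C6 and the atoms around it. For these, the two members are about the same in the O3-C6 distance, the charge on O3, the charge on O9 and the charge on C6, all at the transition state.

How do the two new bonds stand against each other inside one member? We take the hydrogen member. Here O3-C6 at the transition state of the hydrogen member, 2.20 Å, is longer than C8-O9, 1.92 Å, and at the transition state of the hydrogen member, C8-O9 and O3-C6 are about equally far along.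

We turn to the chloro member and ask the same question. Here O3-C6 at the transition state of the chloro member, 2.19 Å, is longer than C8-O9, 1.97 Å, and O3-C6 and C8-O9 are about equally far along at the transition state of the chloro member.

Where on the path do these saddle points sit? In the calculation, the transition state is early in both members.

And where does the step end, once the ring has closed? For the two products, the reaction energy in electronic energy between the separate, relaxed molecules of the two sides at ωB97M-V/def2-TZVP//B3LYP-D3(BJ)/def2-SVP in the gas phase for the hydrogen member, -40.3 kcal/mol, is higher than that for the chloro member, -49.3 kcal/mol.

We finish with the barriers from the geometry calculation. For these, the barrier in electronic energy above the separated molecules at B3LYP-D3(BJ)/def2-SVP in the gas phase for the hydrogen member, 11.4 kcal/mol, is higher than that for the chloro member, 5.4 kcal/mol.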